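Student: When someone quotes "the barrier" of this cycloaddition, which number do they mean?

Tutor: Let us begin with the structures as drawn. The diene `[CH2:4]=[CH:8]/[CH:3]=[CH:6]/F` carries a fluorine on C6, one of its two terminal carbons, while the other terminus, C4, is a plain methylene end. The second molecule, `[CH2:9]=[C:2](Br)C=O`, has a bromine and an aldehyde group on C2, and C9 is its methylene end. In the product `O=C[C@@:2]1(Br)[CH2:4][CH:8]=[CH:3][C@H:6](F)[CH2:9]1` the bond C4-C2 forms and C6-C9 forms, so a six-membered ring closes. C8-C3 rises to a double bond. The bonds C4-C8, C3-C6 and C2-C9 each drop to a single bond.

From the structures alone, the forecaster reasoned that the aldehyde group and the bromine on C2 should make this alkene a good partner for a diene. It thought that the fluorine on C6 would take away a little of the diene's reactivity. The forecaster expected the exo, s-cis arrangement to add something to the climb. For the reaction energy, it reasoned that two pi bonds are traded for two sigma bonds, so the value should be strongly negative. It expected that release to be trimmed somewhat by the substitution at C2 and by the fluorine giving up its conjugation with the diene.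

Now a convention is needed: what follows is electronic energy at ωB97M-V/def2-TZVP on geometries from B3LYP-D3(BJ)/def2-SVP in the gas phase wherever nothing else is named, with each barrier counted from the separated molecules. For the exo saddle point the calculation finds a barrier in electronic energy above the separated molecules at ωB97M-V/def2-TZVP//B3LYP-D3(BJ)/def2-SVP in the gas phase that comes to 17.1 kcal/mol. On the height of the climb, the blind forecast of 22.0 kcal/mol for the barrier in electronic energy above the separated molecules at ωB97M-V/def2-TZVP//B3LYP-D3(BJ)/def2-SVP in the gas phase lies 4.9 kcal/mol over the calculated value. The product side comes out with a -49.4 kcal/mol reaction energy in electronic energy between the separate, relaxed molecules of the two sides at ωB97M-V/def2-TZVP//B3LYP-D3(BJ)/def2-SVP in the gas phase. The blind forecast of -36.0 kcal/mol for the reaction energy in electronic energy between the separate, relaxed molecules of the two sides at ωB97M-V/def2-TZVP//B3LYP-D3(BJ)/def2-SVP in the gas phase lies 13.4 kcal/mol over the calculated value.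

That was one kind of energy, and the same saddle point can be quoted in others. With zero-point energy included, the computed value is a barrier in electronic energy with zero-point energy above the separated molecules at ωB97M-V/def2-TZVP//B3LYP-D3(BJ)/def2-SVP in the gas phase that comes to 18.8 kcal/mol. The next kind is a barrier in enthalpy above the separated molecules at ωB97M-V/def2-TZVP//B3LYP-D3(BJ)/def2-SVP in the gas phase that comes to 18.0 kcal/mol. The free energy of activation is the difference in free energy between the transition state and the chosen starting point, with thermal and entropic terms included at a stated temperature and standard state. Here this means a barrier in free energy (harmonic, 1 atm) above the separated molecules at ωB97M-V/def2-TZVP//B3LYP-D3(BJ)/def2-SVP in the gas phase that comes to 31.7 kcal/mol. Treating the low modes differently, one obtains a barrier in free energy (low modes after Grimme, 1 atm) above the separated molecules at ωB97M-V/def2-TZVP//B3LYP-D3(BJ)/def2-SVP in the gas phase that comes to 32.4 kcal/mol. Changing the standard state of the harmonic value leaves a barrier in free energy (harmonic, 1 M) above the separated molecules at ωB97M-V/def2-TZVP//B3LYP-D3(BJ)/def2-SVP in the gas phase that comes to 29.9 kcal/mol.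

Finally, ask from where the count starts. The two partners form a complex on the way in, and that complex is a starting point of its own. Counted from it, the optimised structures yield a barrier in electronic energy above the complex of the two partners at ωB97M-V/def2-TZVP//B3LYP-D3(BJ)/def2-SVP in the gas phase that comes to 18.4 kcal/mol.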